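`N[C:9](=O)[N:4](O)[CH:7]=[CH2:1]`

Four reacting atoms, C1, C7, N4 and C9, make up the ring at the saddle point in which the bonds of this step change: `N[C:9](=O)[N:4](O)[CH:7]=[CH2:1]>>N[C:9](=O)[CH2:1]/[CH:7]=[N:4]/O`. In this step a carbon-carbon bond forms, a carbon-nitrogen bond breaks, a carbon-nitrogen single bond becomes a double bond and a carbon-carbon double bond becomes a single bond; the steps of its class, steps that start from one molecule, taken from two public data sets and computed anew, all share this pattern of bonds between the same elements. The sorting looks at the changing bonds and at which of them share an atom, at nothing beyond in the molecule; the members hold up to 10 non-hydrogen atoms. The reactant `[CH2:1]=[CH:7][N:4](O)[C:9](N)=O` is a urea: the carbonyl carbon C9 carries a doubly bonded oxygen and an amino group, and its third bond runs to N4. N4 has three single bonds, to C9, to a hydroxyl oxygen and to C7. C7 bears one hydrogen and is doubly bonded to C1, the methylene end of a vinyl group. C1 and C9 stand at the two ends of the chain C1, C7, N4, C9, and in the reactant they share no bond. On the way to the product, C1-C9 forms and C9-N4 breaks. C7-N4 rises to a double bond, and C1-C7 drops to a single bond. The product `N[C:9](=O)[CH2:1]/[CH:7]=[N:4]/O` carries a primary amide and an oxime: new in it is the link from the carbonyl carbon C9 to C1, now a methylene between C9 and C7, and the double bond from C7 to N4, with the hydroxyl group on N4 drawn trans to C1 across it. The two barriers told here count from the minimum at the reactant end of the path; in this class one molecule passes through the saddle point; all at B3LYP-D3(BJ)/def2-SVP in the gas phase, the geometries and harmonic frequencies too. No vibration is ever at rest; what all of them keep at absolute zero is the zero-point energy, and its change enters the barrier. For this step the calculation gives 60.6 kcal/mol in electronic energy and 58.4 kcal/mol with zero-point energy: its correction is -2.2 kcal/mol. Counted over 194 of the class's steps, the correction has a median of -2.3 kcal/mol; the middle four fifths reach from -3.1 kcal/mol to -1.6 kcal/mol; the step told here lies inside that range. Taking 2.3 kcal/mol off the electronic barrier of each of these steps gave the one with zero-point energy to within 0.8 kcal/mol in at least four cases in five: the margin to keep. Tried on this step: 60.6 kcal/mol with 2.3 kcal/mol taken off comes to 58.3 kcal/mol; the calculation gives 58.4 kcal/mol: 0.1 kcal/mol off, inside the margin.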